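The forecaster had the structures and the list of bonds that change in front of it, with the level and the medium named. It had no number from the calculation, no geometry of the saddle point and no charge on any atom. The step it looked at is `C[c:2]1[n:1][n:4][cH:11][n:7][n:3]1.CO/[CH:10]=[CH:6]/C#N>>CO[C@H:10]1[C@H:11]2[N:4]=[N:1][C@:2](C)([N:3]=[N:7]2)[C@@H:6]1C#N`.

As drawn, from left to right, this step is a Diels-Alder reaction of an azine with an alkene or allene.

Partner A is `C[c:2]1[n:1][n:4][cH:11][n:7][n:3]1`, which bears N1, C2, N3, N4, N7 and C11, and partner B is `CO/[CH:10]=[CH:6]/C#N`, which bears C6 and C10.

What do the drawings show? In partner A the six-membered ring holds four nitrogen atoms. C2 bears the methyl group and C11 bears a hydrogen. In partner B, C10 bears the methoxy group and C6 bears the cyano group. Two bonds form, C2-C6 and C11-C10. C6-C10 drops to a single bond, and N1-N4 and N3-N7 rise to double bonds.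

Which forming bond should be the shorter at the saddle point? The forecaster reasoned, mistakenly, that the methoxy group would push electron density into C10, when that group in fact enriches the far carbon, C6. It reasoned, also mistakenly, that C6 would be the acceptor end of the alkene because it carried the cyano group, which in fact makes C10 the acceptor end. The forecaster argued that C11 would be the more electrophilic ring carbon because it carried only hydrogen. It judged that the methyl group on C2 would donate a little electron density and stand in the way of C6. From its reversed picture of the alkene's polarity, the forecaster concluded that C11 and C10 should be the natural pair. It expected C11-C10 to run ahead at the transition state and C2-C6 to stay much longer.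

How high should the barrier be? The forecaster thought that a single methyl group would make the ring a weaker partner than an ester-bearing ring would be. It judged that the cyano group would blunt the effect of the methoxy group somewhat. It still expected a push-pull alkene to be a good partner. The forecaster reasoned that bringing two molecules together would add an entropic cost to the free energy.

Where on the path should the saddle point sit? The forecaster reasoned that the step would release a great deal of free energy. It concluded that the transition state should be early.

Now the calculation. What sort of point is the saddle point? The optimised structure has a single imaginary frequency of 530i cm-1, and the path runs in one stage.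

How long are the forming bonds there? The structure carries C11-C10 measuring 2.09 Å at the transition state, and the forecast of 2.15 Å for C11-C10 was 0.06 Å too long, which counts as a hit. The other new bond appears as C2-C6 measuring 2.06 Å, and the forecast of 2.55 Å for C2-C6 was 0.49 Å too long. The product then has C2-C6 measuring 1.57 Å at the product end of the path and C11-C10 measuring 1.57 Å.

How far has the bonding changed at the saddle point? By bond order is meant the Wiberg bond order in the IAO basis, by charge the IAO charge, at B3LYP-D3(BJ)/def2-SVP. The new bonds show C2-C6 with a bond order of 0.45 at the transition state and C11-C10 with a bond order of 0.39. The nitrogen pairs of the ring show N3-N7 with a bond order of 1.66 and N1-N4 with a bond order of 1.61. The ring bonds at C2 appear as C2-N3 with a bond order of 1.14 and C2-N1 with a bond order of 1.17. Those at C11 appear as N7-C11 with a bond order of 1.21 and N4-C11 with a bond order of 1.22. Partner B keeps C6-C10 with a bond order of 1.26. Measured against the whole path, C2-C6 has made 49% of its change in bond order, and C11-C10 has made 43% of its change in bond order. The two forming bonds have made 46% of their change in bond order on average. The pair of new bonds has a synchronicity of 0.94 at the transition state. In the motion across the saddle point, C2-C6 makes up 52% of the stretching of the two forming bonds in the imaginary mode, and C11-C10 makes up 48% of the stretching of the two forming bonds in the imaginary mode. On the look of the transition state, the blind forecast that the transition state would be early does not hold: the saddle point is central.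

What do the frontier orbitals and the charges show? The gap from the HOMO of partner A to the LUMO of partner B at B3LYP-D3(BJ)/def2-SVP, 5.6 eV, is larger than the gap from the HOMO of partner B to the LUMO of partner A at B3LYP-D3(BJ)/def2-SVP, 4.0 eV. At the saddle point, partner A has taken up 0.11 e of charge at the transition state, and partner B has given up 0.11 e of charge at the transition state.

How high is the climb, then? Energies are given in free energy (low modes after Grimme, 1 atm) at ωB97M-V/def2-TZVP//B3LYP-D3(BJ)/def2-SVP in the gas phase and a barrier is counted from the separated molecules, unless something else is named. For this step, the barrier in free energy (low modes after Grimme, 1 atm) above the separated molecules in the gas phase, always with the saddle point and the minima on both sides as optimised at B3LYP-D3(BJ)/def2-SVP, comes to 33.8 kcal/mol at B3LYP-D3(BJ)/def2-SVP, 38.2 kcal/mol at B3LYP-D3(BJ)/def2-TZVP, 38.0 kcal/mol at M06-2X/def2-TZVP, 36.4 kcal/mol at ωB97X-D/def2-SVP and 37.8 kcal/mol at ωB97M-V/def2-TZVP. The blind forecast of 25.0 kcal/mol for the barrier in free energy (low modes after Grimme, 1 atm) above the separated molecules at ωB97M-V/def2-TZVP//B3LYP-D3(BJ)/def2-SVP in the gas phase was 12.8 kcal/mol too low.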